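The phenyl member: `c1ccc(-[c:1]2[n:3][cH:4][cH:2][n:8][n:11]2)cc1.C/[CH:6]=[CH:5]/C=O>>C[C@@H:6]1[C@@:1]2(c3ccccc3)[N:3]=[CH:4][C@H:2]([N:8]=[N:11]2)[C@H:5]1C=O`

The methyl member: `C[c:1]1[n:3][cH:4][cH:2][n:8][n:11]1.C/[CH:6]=[CH:5]/C=O>>C[C@@:1]12[N:3]=[CH:4][C@@H:2]([N:8]=[N:11]1)[C@H:5](C=O)[C@H:6]2C`

The two reactions shown share their class: either one, taken from left to right as drawn, is a Diels-Alder reaction of an azine with an alkene or allene.

The one thing that differs between the two structures is the group on C1: a phenyl ring in the phenyl member, a methyl group in the methyl member. In both members the left-hand side holds two molecules: a triazine, which is a six-membered ring with three nitrogen atoms, and an unsaturated aldehyde. The right-hand side holds one molecule, with every atom of the two partners in it. Going round the triazine, the ring atoms are C1, N3, C4, C2, N8 and N11. The double bond of the aldehyde partner is C6-C5, and the aldehyde carbon stands on C5.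

Two new bonds appear, the same in both members: C1-C6 forms and C2-C5 forms. No pair of atoms bonded on the left-hand side comes apart; the bonds of the old ring change their drawn order. C1-N3, C1-N11, N8-C2 and C4-C2 drop to single bonds, and C6-C5 drops to a single bond. N3-C4 rises to a double bond, and N11-N8 rises to a double bond. C1 and C2 are now bridgeheads, joined by three bridges of two atoms each: N3-C4, N11-N8 and C6-C5.

The changed group stands directly on an atom whose bonds change. On the left-hand side it is attached to C1, the ring carbon between N3 and N11. On the right-hand side it is attached to the same carbon, now a bridgehead bonded to N3, N11 and C6.

Either member's reaction energy is a difference between the separate, relaxed molecules of the two sides: right-hand side less left-hand side; the same structures, optimised at B3LYP-D3(BJ)/def2-SVP, are used for both kinds of energy, and the harmonic frequencies come from that level; which member has the lower, that is the more negative, reaction energy is said only for differences above 1.0 kcal/mol; what is compared throughout is the reaction energy at B3LYP-D3(BJ)/def2-SVP in the gas phase; in the zero-point-corrected energy each molecule's electronic energy is raised by the zero-point energy of its harmonic vibrations.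

In electronic energy the phenyl member shows a reaction energy of -4.9 kcal/mol, the methyl member one of -8.4 kcal/mol; the methyl member's reaction energy is the lower of the two, by 3.5 kcal/mol.

In the zero-point-corrected energy the reaction energy of the phenyl member is -1.4 kcal/mol and that of the methyl member -4.3 kcal/mol: a difference of 2.9 kcal/mol, and the methyl member lies lower.

The difference, the methyl member's reaction energy less the phenyl member's, is what a formal exchange would cost or give: the methyl member's reaction forwards together with the phenyl member's backwards.

The phenyl member's reaction energy shifts by +3.5 kcal/mol between electronic energy and the zero-point-corrected energy; the methyl member's shifts by +4.1 kcal/mol: the difference goes from -3.5 kcal/mol to -2.9 kcal/mol, a change of 0.6 kcal/mol.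

The count for this class covers 319 pairs built from 277 reactions: a pair's difference changes by a median of 0.3 kcal/mol, against 4.3 kcal/mol for a reaction energy alone, both as sizes; in eight pairs out of ten the change is 0.6 kcal/mol or less; ranking is possible in electronic energy for 233 pairs: in the zero-point-corrected energy the ranking comes out the same in 214, opposite in none, too close to call in 19; the pairs counted for the class include this pair.

If a further pair from the class is to be judged, take the difference in the zero-point-corrected energy to be its value in electronic energy: within 0.6 kcal/mol of that value eight times out of ten; in 214 of the 233 ranked pairs the lower member stays the same; single reaction energies are shifted at least twice as much, 4.3 kcal/mol against 0.3 kcal/mol in the median; whether the harmonic treatment is right in itself, these counts do not say.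

The rule, applied to this pair, misses by 0.6 kcal/mol, within the 0.6 kcal/mol allowed; the methyl member stays the lower member, in electronic energy and in the zero-point-corrected energy.

How often such an estimate holds was counted on some computed cases of the class; for further cases it may hold less often.

With the geometries unchanged, a better level, ωB97M-V/def2-TZVP, gives electronic reaction energies of -11.6 kcal/mol for the phenyl member and -13.5 kcal/mol for the methyl member.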